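Question: for the rearrangement `[H]/N=[CH:6]\[CH2:3][C:8](C(N)=O)=[O:9]>>[H]/N=[CH:6]\[O:9][C:8](C(N)=O)=[CH2:3]`, follow the changing bonds along the computed path and state where the transition state lies, in which order the bonds change, and how high the barrier is.

Answer. Begin at the reactant end, with every bond as drawn in `[H]/N=[CH:6]\[CH2:3][C:8](C(N)=O)=[O:9]`. The imine carbon C6 is bonded to the methylene carbon C3. C3 is bonded to the ketone carbon C8, which carries the oxygen O9 by a double bond and also bears the primary amide group. In the product `[H]/N=[CH:6]\[O:9][C:8](C(N)=O)=[CH2:3]` the imine carbon C6 stands on O9, and C3 is a terminal methylene end. Reading the two drawings against each other gives the list of changes. C6-O9 forms. C6-C3 breaks. C8-C3 rises to a double bond. C8-O9 drops to a single bond. The imine carbon thus moves from carbon to oxygen across the unit made of C3, C8 and O9, and the reacting atoms C6, C3, C8 and O9 form a ring of four atoms at the transition state.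

Three things are open. Where on the path does the transition state lie? Do C6-C3 and C6-O9 change together or one after the other? How high is the barrier?

Two conventions are needed for what comes next. For the energies, unless something else is named, an energy here is an electronic energy at B3LYP-D3(BJ)/def2-SVP in the gas phase, and a barrier is counted from the minimum at the reactant end of the path. For the bonds, the bond orders are of Wiberg's kind, in the IAO basis.

The place to look is the imine carbon C6, with its old partner C3 on one side and its new partner O9 on the other. How do these two contacts stand on the way up? In the calculation, at 24% of the stretch of the path in which the bonds change the electronic energy at B3LYP-D3(BJ)/def2-SVP in the gas phase is 47.9 kcal/mol above the minimum at the reactant end of the path, with C6-O9 at 2.37 Å (bond order 0.08), C6-C3 at 2.01 Å (0.63).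

The next thing to look at is the same pair of contacts at the top of the profile, where the four-membered ring of reacting atoms is in place. How long are the two contacts of C6 there, and what bond order does each carry? The optimised saddle point supplies both the position and the geometry: at 54% of that stretch the energy is 69.0 kcal/mol, with C6-O9 at 2.04 Å (bond order 0.24), C6-C3 at 2.36 Å (0.21).

That settles where the transition state lies. As for the sequence of the two contacts of the imine carbon, along the path C6-O9 lags behind C6-C3.

The height of the barrier remains. The path itself shows a 69.0 kcal/mol barrier in electronic energy above the minimum at the reactant end of the path at B3LYP-D3(BJ)/def2-SVP in the gas phase. An energy evaluation on the same geometries yields a 70.4 kcal/mol barrier in electronic energy above the minimum at the reactant end of the path at ωB97M-V/def2-TZVP//B3LYP-D3(BJ)/def2-SVP in the gas phase.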